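What could the forecaster see? Only the drawn structures, the list of bonds that change, and the question. No energy, no length, no bond order. I take the same view for a moment.

The reactant is `O=[C:1]=[N:9][C:8]1(O)O[CH2:3]1`. C8 sits in a three-membered ring with an oxygen and the methylene carbon C3. C8 also bears a hydroxyl group and N9. N9 is doubly bonded to C1, and C1 is doubly bonded to an outer oxygen. The product is `O=[C:1]1[N:9]=[C:8](O)O[CH2:3]1`, a five-membered ring. I compare the two drawings. C3-C8 breaks. C3-C1 forms. C1-N9 drops to a single bond. C8-N9 rises to a double bond. The reacting atoms C3, C8, N9 and C1 make a ring of four.

Now the forecast. The forecaster reasoned that opening the small ring should help the step. It thought that C1 would readily accept the migrating carbon, and that N9 would take up the displaced electrons. The forecaster argued that positive character at C8 would be spread over its two oxygen neighbours. It reasoned that the product should lie below the reactant, so the barrier was expected to stay moderate. The forecaster pictured C3 bridging its old and its new partner, so both partial bonds should have intermediate lengths. It expected the breaking bond to be stretched somewhat and the forming bond to be the longer of the two. The forecaster judged that such a bridge could not be very lopsided, so it guessed a central transition state.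

I turn to the calculation, geometry before energy. At the saddle point the calculation gives C3-C8 at 1.84 Å and C3-C1 at 2.16 Å at the transition state. How far has each bond changed there? A word on terms: by bond order is meant the Wiberg bond order in the IAO basis, by charge the IAO charge, at B3LYP-D3(BJ)/def2-SVP on the data set's geometries. The calculation gives a C3-C8 bond order of 0.40 at the transition state and a C3-C1 bond order of 0.29. On the share of change: C3-C8 has made 58% of its change in bond order, and C3-C1 has made 30% of its change in bond order. On the pair: the two forming and breaking bonds have made 44% of their change in bond order on average. The two bonds to nitrogen come next, where the calculation gives a C1-N9 bond order of 1.52 and a C8-N9 bond order of 1.08. For the charges it gives -0.28 e on C3, 0.51 e on C1 and 0.61 e on C8.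

Now I need energies, and a convention for them: barriers are counted from the reactant as the data set optimised it on its own; unless something else is named they are given in electronic energy, in the gas phase, at B3LYP-D3/TZVP. The RGD1 data set gives the energies, at B3LYP-D3/TZVP; ours, on the set's geometries, are the bond orders and charges, at B3LYP-D3(BJ)/def2-SVP; the set assigned the saddle point to this reaction with a trained classifier, and it reports no path followed from it at a DFT level. The data set lists this step in the opposite direction: the side told here as the reactant is the one that it lists as the product, and the barrier told here is counted from the data set's own energies of the saddle point and of that side. For the climb the calculation gives a barrier of 46.0 kcal/mol in electronic energy at B3LYP-D3/TZVP in the gas phase (above the reactant as the data set optimised it on its own). Between the two sides it gives a -28.3 kcal/mol reaction energy in electronic energy at B3LYP-D3/TZVP in the gas phase (between the molecules of the two sides, each as the data set optimised it on its own). For the way back it gives a 74.4 kcal/mol reverse barrier in electronic energy at B3LYP-D3/TZVP in the gas phase (above the product as the data set optimised it on its own).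

I go through the items one by one. On the breaking bond: the blind forecast of 1.90 Å for C3-C8 at the transition state came out 0.06 Å too long, which counts as a hit. On the forming bond: the forecast of 2.10 Å for C3-C1 came out 0.06 Å too short, which counts as a hit. On the position of the saddle point: the blind forecast that the transition state would be central holds: the saddle point is central. On the barrier: the blind forecast of 27.0 kcal/mol for the barrier in electronic energy at B3LYP-D3/TZVP in the gas phase (above the reactant as the data set optimised it on its own) came out 19.0 kcal/mol too low.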